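In `N#CC[N:4]=[N+:1]=[N-:8].COC(OC)/[CH:7]=[CH:5]/C>>COC(OC)[C@H:7]1[N:8]=[N:1][N:4](CC#N)[C@@H:5]1C`, two bonds form, N4-C5 and N8-C7. No bond is drawn as breaking: C5-C7 drops to a single bond, and N4-N1 drops to a single bond. N4 is the nitrogen that bears the methylene group carrying the cyano group, and N8 is the terminal nitrogen of the chain. On the other partner, C7 bears the carbon with the two methoxy groups, and C5 bears the methyl group.

The step drawn here, read from left to right, is a 1,3-dipolar cycloaddition of an azide to an alkene.

The saddle point, where the reacting atoms form a ring of five atoms, and the minima on both sides were optimised at B3LYP-D3(BJ)/def2-SVP in gas phase. Every other level named below is a single point on those geometries. How high is the barrier of this step, and how far does the number differ from level to level? What does each level give for the reaction energy?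

From here on, unless something else is named, barriers are counted from the separated molecules and given in electronic energy, in the gas phase, at B3LYP-D3(BJ)/def2-SVP. On this footing the step has a barrier of 11.2 kcal/mol at B3LYP-D3(BJ)/def2-SVP in the gas phase, in electronic energy, above the separated molecules. A change of basis set under the same functional gives a barrier of 9.9 kcal/mol at B3LYP-D3(BJ)/6-31G(d)//B3LYP-D3(BJ)/def2-SVP in the gas phase, in electronic energy, above the separated molecules. Keeping that basis set and changing the functional gives a barrier of 15.1 kcal/mol at M06-2X/6-31G(d)//B3LYP-D3(BJ)/def2-SVP in the gas phase, in electronic energy, above the separated molecules. Back on the basis set of the geometry, a third functional gives a barrier of 11.5 kcal/mol at PBE0-D3(BJ)/def2-SVP//B3LYP-D3(BJ)/def2-SVP in the gas phase, in electronic energy, above the separated molecules. The remaining single point changes functional and basis set at once and gives a barrier of 17.6 kcal/mol at ωB97M-V/def2-TZVP//B3LYP-D3(BJ)/def2-SVP in the gas phase, in electronic energy, above the separated molecules.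

Now the reaction energies, in the same order of levels. Between the two sides of the step, the calculation puts a -34.9 kcal/mol reaction energy at B3LYP-D3(BJ)/def2-SVP in the gas phase, in electronic energy, between the separate, relaxed molecules of the two sides. The change of basis set comes with a -35.8 kcal/mol reaction energy at B3LYP-D3(BJ)/6-31G(d)//B3LYP-D3(BJ)/def2-SVP in the gas phase, in electronic energy, between the separate, relaxed molecules of the two sides. The next single point comes with a -40.7 kcal/mol reaction energy at M06-2X/6-31G(d)//B3LYP-D3(BJ)/def2-SVP in the gas phase, in electronic energy, between the separate, relaxed molecules of the two sides. The third functional brings a -42.2 kcal/mol reaction energy at PBE0-D3(BJ)/def2-SVP//B3LYP-D3(BJ)/def2-SVP in the gas phase, in electronic energy, between the separate, relaxed molecules of the two sides, and the remaining single point brings a -36.7 kcal/mol reaction energy at ωB97M-V/def2-TZVP//B3LYP-D3(BJ)/def2-SVP in the gas phase, in electronic energy, between the separate, relaxed molecules of the two sides.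

What remains is each barrier set against the one at the geometry's own level. For the change of basis set, in electronic energy in the gas phase, the change from B3LYP-D3(BJ)/def2-SVP to B3LYP-D3(BJ)/6-31G(d)//B3LYP-D3(BJ)/def2-SVP lowers the barrier, counted from the separated molecules, by 1.3 kcal/mol. For the next single point, in electronic energy in the gas phase, the change from B3LYP-D3(BJ)/def2-SVP to M06-2X/6-31G(d)//B3LYP-D3(BJ)/def2-SVP raises the barrier, counted from the separated molecules, by 3.9 kcal/mol. For the third functional, in electronic energy in the gas phase, the change from B3LYP-D3(BJ)/def2-SVP to PBE0-D3(BJ)/def2-SVP//B3LYP-D3(BJ)/def2-SVP moves the barrier, counted from the separated molecules, by 0.3 kcal/mol: the two values count as about the same. For the remaining single point, in electronic energy in the gas phase, the change from B3LYP-D3(BJ)/def2-SVP to ωB97M-V/def2-TZVP//B3LYP-D3(BJ)/def2-SVP raises the barrier, counted from the separated molecules, by 6.4 kcal/mol.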